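`C/[CH:6]=[C:8](/C)[C:2](N)=[CH2:4]`

A: Start with the bonds. C6-C4 forms, and that is the one new bond. It joins the two ends of the chain C4, C2, C8, C6 in `C/[CH:6]=[C:8](/C)[C:2](N)=[CH2:4]`.
B: And the bonds between those ends?
A: Read them off the drawing. C2-C4 drops to a single bond. C8-C6 drops to a single bond. C2-C8 rises to a double bond. The product is `C[CH:6]1[CH2:4][C:2](N)=[C:8]1C`, a ring whose double bond carries the amino group on C2 and a methyl group on C8.
B: Nothing breaks outright, then. What does the saddle point look like?
A: At the saddle point the reacting atoms form a ring of four atoms: C4, C2, C8 and C6.
B: At which level were the structures found?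
A: The saddle point and the minima on both sides were optimised at B3LYP-D3(BJ)/def2-SVP. Every other level is a single point on those same structures.
B: Then I have questions. How high is the barrier? How much does the number depend on the level that is named with it? What does the reaction energy come to?
A: Before any energy, the convention: barriers are counted from the minimum at the reactant end of the path; unless something else is named they are given in electronic energy, in the gas phase, at B3LYP-D3(BJ)/def2-SVP.
B: Give me the shifts ahead of the barriers. Begin with the level that keeps the basis set of the optimisation.
A: For that one, going from B3LYP-D3(BJ)/def2-SVP to B3LYP/def2-SVP//B3LYP-D3(BJ)/def2-SVP, in electronic energy in the gas phase, moves the barrier, counted from the minimum at the reactant end of the path, by 0.0 kcal/mol, which counts as about the same.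
B: Next, the two levels with the other basis set, one at a time.
A: Taking them in turn, going from B3LYP-D3(BJ)/def2-SVP to M06-2X/def2-TZVP//B3LYP-D3(BJ)/def2-SVP, in electronic energy in the gas phase, raises the barrier, counted from the minimum at the reactant end of the path, by 3.2 kcal/mol.
B: And the remaining one?
A: There, going from B3LYP-D3(BJ)/def2-SVP to ωB97M-V/def2-TZVP//B3LYP-D3(BJ)/def2-SVP, in electronic energy in the gas phase, raises the barrier, counted from the minimum at the reactant end of the path, by 1.9 kcal/mol.
B: Now the barriers themselves, in the same order of levels.
A: As computed for this ring closure, the barrier in electronic energy above the minimum at the reactant end of the path in the gas phase, always with the saddle point and the minima on both sides as optimised at B3LYP-D3(BJ)/def2-SVP, comes to 43.3 kcal/mol at B3LYP-D3(BJ)/def2-SVP, 43.2 kcal/mol at B3LYP/def2-SVP, 46.5 kcal/mol at M06-2X/def2-TZVP and 45.2 kcal/mol at ωB97M-V/def2-TZVP.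
B: That leaves the energy between the two minima. Same order again, please.
A: For the optimisation's own level the calculation finds a reaction energy in electronic energy between the minima at the two ends of the path at B3LYP-D3(BJ)/def2-SVP in the gas phase that comes to 4.3 kcal/mol.
B: Go on.
A: The next entry is a reaction energy in electronic energy between the minima at the two ends of the path at B3LYP/def2-SVP//B3LYP-D3(BJ)/def2-SVP in the gas phase that comes to 3.5 kcal/mol.
B: And the last two?
A: Then comes a reaction energy in electronic energy between the minima at the two ends of the path at M06-2X/def2-TZVP//B3LYP-D3(BJ)/def2-SVP in the gas phase that comes to 4.7 kcal/mol.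
B: One left.
A: The series closes with a reaction energy in electronic energy between the minima at the two ends of the path at ωB97M-V/def2-TZVP//B3LYP-D3(BJ)/def2-SVP in the gas phase that comes to 3.5 kcal/mol.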